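The exam question: what barrier does the step `COC(=O)C[N+:7](=[CH2:4])[O-:1].N#Cc1cccc([C:2]#[CH:6])c1>>COC(=O)C[N:7]1[CH2:4][C:2](c2cccc(C#N)c2)=[CH:6][O:1]1` have at each of three levels of theory, all on one set of optimised structures?

Two bonds have to be made, C4-C2 and O1-C6, and no atom leaves either molecule. C4-N7 drops to a single bond. The triple bond C2-C6 becomes a double bond in the product. Reading the structures, C4 is the methylene end of the nitrone and O1 its oxygen end, with N7 between them, and N7 also carries the side chain with the ester group. C2 is the alkyne carbon that bears the benzene ring with the cyano group, and C6 is the terminal alkyne carbon with its hydrogen. N7 carries a formal positive charge and O1 a formal negative one in the reactant; both are neutral in the product, where N7, C4, C2, C6 and O1 make up a five-membered ring.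

As drawn, from left to right, this step is a 1,3-dipolar cycloaddition of a nitrone to an alkyne.

The saddle point and the minima on both sides were optimised at B3LYP-D3(BJ)/def2-SVP, in the gas phase. The levels B3LYP/def2-SVP and M06-2X/6-31G(d) enter as single points on those structures. Three questions are open. How high is the barrier at the level of the optimisation? What do the two single-point levels give for this saddle point? By how much, and in which direction, does each differ from the level of the optimisation?

Unless something else is named, barriers are counted from the separated molecules and given in electronic energy, in the gas phase, at B3LYP-D3(BJ)/def2-SVP. The optimised saddle point carries a 4.0 kcal/mol barrier at B3LYP-D3(BJ)/def2-SVP in the gas phase, in electronic energy, above the separated molecules. A single point on that structure and on the two reactants yields a 13.5 kcal/mol barrier at B3LYP/def2-SVP//B3LYP-D3(BJ)/def2-SVP in the gas phase, in electronic energy, above the separated molecules. The remaining single-point level yields a 6.1 kcal/mol barrier at M06-2X/6-31G(d)//B3LYP-D3(BJ)/def2-SVP in the gas phase, in electronic energy, above the separated molecules.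

Now the far end of the path, the ring product against the two starting molecules. The optimised minima carry a -54.8 kcal/mol reaction energy at B3LYP-D3(BJ)/def2-SVP in the gas phase, in electronic energy, between the separate, relaxed molecules of the two sides. Single points on those minima yield a -45.4 kcal/mol reaction energy at B3LYP/def2-SVP//B3LYP-D3(BJ)/def2-SVP in the gas phase, in electronic energy, between the separate, relaxed molecules of the two sides. The remaining level yields a -61.0 kcal/mol reaction energy at M06-2X/6-31G(d)//B3LYP-D3(BJ)/def2-SVP in the gas phase, in electronic energy, between the separate, relaxed molecules of the two sides.

The shifts of the barrier remain, taken in the same order of levels. Going from B3LYP-D3(BJ)/def2-SVP to B3LYP/def2-SVP//B3LYP-D3(BJ)/def2-SVP, in electronic energy in the gas phase, raises the barrier, counted from the separated molecules, by 9.5 kcal/mol. For the second single-point level, going from B3LYP-D3(BJ)/def2-SVP to M06-2X/6-31G(d)//B3LYP-D3(BJ)/def2-SVP, in electronic energy in the gas phase, raises the barrier, counted from the separated molecules, by 2.1 kcal/mol. Outside that comparison, ωB97M-V/def2-TZVP, which benchmarks usually find more accurate, gives this step a barrier of 10.0 kcal/mol and a reaction energy of -54.2 kcal/mol on the same geometries.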